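What happens when these two molecules meet, and how far does the barrier of that step depend on the surroundings it is counted in?

Let us start with the groups on the drawing: `CC(C)/[CH:1]=[S+:3]/[O-:6].CNC(=O)[CH:2]=[CH2:5]>>CNC(=O)[C@@H:2]1[O:6][S:3][C@H:1](C(C)C)[CH2:5]1`. In the sulfur-bearing reactant, C1 carries one hydrogen and an isopropyl group, and it is double-bonded to S3. S3 in turn carries O6, and the formal charges stand there: a plus on S3 and a minus on O6. So C1, S3 and O6 make a chain of three atoms. In the amide, C2 carries one hydrogen and the carbonyl carbon of the methylamide group, and it is double-bonded to C5, a methylene end with two hydrogens and no other group. That gives two atoms, C2 and C5, to set against the chain of three.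

Now read the product side. C1 is joined to C5 and O6 is joined to C2, so each end of the chain has taken one end of the double bond. Two bonds form in the same step, C1-C5 and O6-C2. The product holds a ring of five atoms, running C2, O6, S3, C1, C5 and back to C2, and it carries no formal charges as drawn. The isopropyl group stays on C1, which lies between S3 and C5 in the ring. The methylamide group stays on C2, which lies between O6 and C5. C5 is now the ring's methylene, bonded to both C1 and C2. C1 and C2 each keep their hydrogen, and both are stereocentres in the drawn product. Neither the isopropyl group nor the methylamide group holds a bond that changes.

At the saddle point the reacting atoms form a ring of five atoms, and the shape is endo, with the amide's carbonyl group s-cis to the reacting C2-C5 double bond. How high is the barrier at this saddle point?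

Each number in a solvent rests on single points at the gas-phase geometries, in electronic energy at B3LYP-D3(BJ)/def2-SVP, and is set against the gas phase; the barrier is counted from the complex of the two partners; up to 0.5 kcal/mol counts as about the same. The calculation gives the step a barrier of 12.5 kcal/mol in the gas phase. With the conductor-like model, acetonitrile raises the barrier by 0.2 kcal/mol; toluene raises it by 0.2 kcal/mol: both count as about the same as in the gas phase. With SMD, acetonitrile lowers the barrier by 0.3 kcal/mol; toluene lowers it by 0.2 kcal/mol: both count as about the same as in the gas phase. Which of the two continuum models is used, the conductor-like one or SMD, moves the barrier by no more than 0.5 kcal/mol for either solvent. Charges are IAO charges. The labelled atoms are C1, S3 and O6 of the sulfur-bearing reactant and C2 and C5 of the amide: C1-C5 and O6-C2 form, and C1-S3 and C5-C2 each drop to a single bond. The labelled atoms bear 0.43 e less charge, whatever its sign, at the transition state than at the reactant end of the path. Take 100 steps computed alike whose labelled atoms bear over 0.10 e less charge, signs aside, at the transition state: acetonitrile in the conductor-like model lowers the barrier in 31 of them, leaves it about the same in 35 and raises it in 34; this step is among the 35 with about the same barrier; in SMD acetonitrile leaves this step's barrier about the same. A basis as small as def2-SVP describes oxidised sulfur poorly. With the geometries unchanged, a better level, ωB97M-V/def2-TZVP, gives this step a gas-phase barrier of 20.6 kcal/mol.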